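Look at `C/[CH:9]=[CH:4]/[CH:7]=[CH:3]/Cl.c1cc(C[CH:2]=[O:1])ccn1>>C[C@@H:9]1[CH:4]=[CH:7][C@H:3](Cl)[O:1][C@@H:2]1Cc1ccncc1` and ask what sits on the reacting atoms. On the left you have a chain of four linked carbons, C9, C4, C7 and C3, with double bonds at C9-C4 and C7-C3. C9 carries a methyl group, and C3, at the other end of the chain, carries a chlorine. Beside that molecule stands an aldehyde: C2 is double-bonded to O1, and C2 also carries a methylene group that links it to a pyridine ring. What must change? Two new bonds form, C9-C2 and C3-O1. C2-O1 drops to a single bond, C9-C4 and C7-C3 each drop to a single bond, and C4-C7 rises to a double bond. The step drawn here, read from left to right, is a hetero-Diels-Alder reaction of a diene with a heterodienophile.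

The saddle point and the minima on both sides were optimised at B3LYP-D3(BJ)/def2-SVP, and every other level you meet today is a single point on those geometries. At that saddle point the reacting atoms form a ring of six atoms, and its shape is endo. Two questions are open. How high is the barrier at the geometry's own level? And how far does that number differ at the other levels?

One convention comes in here: unless something else is named, an energy here is an electronic energy at B3LYP-D3(BJ)/def2-SVP in the gas phase and a barrier is counted from the separated molecules. For this step you have a barrier that comes to 16.1 kcal/mol in electronic energy above the separated molecules at B3LYP-D3(BJ)/def2-SVP in the gas phase. The two sides are separated by a -28.9 kcal/mol reaction energy in electronic energy between the separate, relaxed molecules of the two sides at B3LYP-D3(BJ)/def2-SVP in the gas phase.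

Which level comes next? Take ωB97X-D/def2-SVP, whose name shows the basis set of the geometry's own level. Here you meet a barrier that comes to 19.3 kcal/mol in electronic energy above the separated molecules at ωB97X-D/def2-SVP//B3LYP-D3(BJ)/def2-SVP in the gas phase. The two sides are separated by a -33.4 kcal/mol reaction energy in electronic energy between the separate, relaxed molecules of the two sides at ωB97X-D/def2-SVP//B3LYP-D3(BJ)/def2-SVP in the gas phase. In electronic energy in the gas phase, the change from B3LYP-D3(BJ)/def2-SVP to ωB97X-D/def2-SVP//B3LYP-D3(BJ)/def2-SVP raises the barrier, counted from the separated molecules, by 3.2 kcal/mol.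

Now for the two levels that share another basis set, one functional after the other. Begin with M06-2X/def2-TZVP. The calculation has a barrier that comes to 22.6 kcal/mol in electronic energy above the separated molecules at M06-2X/def2-TZVP//B3LYP-D3(BJ)/def2-SVP in the gas phase. For the two sides you read a -27.1 kcal/mol reaction energy in electronic energy between the separate, relaxed molecules of the two sides at M06-2X/def2-TZVP//B3LYP-D3(BJ)/def2-SVP in the gas phase. In electronic energy in the gas phase, the change from B3LYP-D3(BJ)/def2-SVP to M06-2X/def2-TZVP//B3LYP-D3(BJ)/def2-SVP raises the barrier, counted from the separated molecules, by 6.5 kcal/mol.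

That leaves PBE0-D3(BJ)/def2-TZVP. Its entry for the step is a barrier that comes to 18.0 kcal/mol in electronic energy above the separated molecules at PBE0-D3(BJ)/def2-TZVP//B3LYP-D3(BJ)/def2-SVP in the gas phase. For the two sides you read a -29.0 kcal/mol reaction energy in electronic energy between the separate, relaxed molecules of the two sides at PBE0-D3(BJ)/def2-TZVP//B3LYP-D3(BJ)/def2-SVP in the gas phase. In electronic energy in the gas phase, the change from B3LYP-D3(BJ)/def2-SVP to PBE0-D3(BJ)/def2-TZVP//B3LYP-D3(BJ)/def2-SVP raises the barrier, counted from the separated molecules, by 1.9 kcal/mol.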